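How much does the barrier of this step differ from one level of theory to another?

Let us take it slowly, and start with the ring in which the bonds change: at the saddle point of `C[C:1](C)=[S+:7][O-:8].CC(=O)OC[C:4]#[C:2]C>>CC(=O)OC[C:4]1=[C:2](C)[O:8][S:7][C:1]1(C)C` the reacting atoms C1, S7, O8, C2 and C4 form a ring of five atoms. The step drawn here, read from left to right, is a 1,3-dipolar cycloaddition of a sulfine (a thiocarbonyl oxide) to an alkyne. In the sulfine, C1 carries two methyl groups and a double bond to S7; S7 bears the positive formal charge and O8 the negative one. In the alkyne, C2 bears a methyl group and C4 a methylene that holds the ester group. Two bonds form, C1-C4 and O8-C2. C1-S7 drops to a single bond, and the triple bond C4-C2 stands as a double bond in the product.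

The saddle point and the minima on both sides were optimised at B3LYP-D3(BJ)/def2-SVP, and every other level here is a single point on those structures. How high is the barrier at the geometry's own level, and how far does the number differ elsewhere? Unless something else is named, barriers are counted from the separated molecules and given in electronic energy, in the gas phase, at B3LYP-D3(BJ)/def2-SVP. The calculation gives a barrier that comes to 12.0 kcal/mol above the separated molecules, in electronic energy at B3LYP-D3(BJ)/def2-SVP in the gas phase. For the whole step it has a reaction energy of -62.7 kcal/mol between the separate, relaxed molecules of the two sides, in electronic energy at B3LYP-D3(BJ)/def2-SVP in the gas phase.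

Now take B3LYP/6-31G(d). This single point brings a barrier that comes to 22.3 kcal/mol above the separated molecules, in electronic energy at B3LYP/6-31G(d)//B3LYP-D3(BJ)/def2-SVP in the gas phase. The two sides of the step lie apart by a reaction energy of -50.9 kcal/mol between the separate, relaxed molecules of the two sides, in electronic energy at B3LYP/6-31G(d)//B3LYP-D3(BJ)/def2-SVP in the gas phase. Set against B3LYP-D3(BJ)/def2-SVP, B3LYP/6-31G(d)//B3LYP-D3(BJ)/def2-SVP raises the barrier, counted from the separated molecules, by 10.3 kcal/mol; both barriers are in electronic energy in the gas phase.

What of B3LYP/def2-SVP? Here we meet a barrier that comes to 22.4 kcal/mol above the separated molecules, in electronic energy at B3LYP/def2-SVP//B3LYP-D3(BJ)/def2-SVP in the gas phase. Beside it stands a reaction energy of -52.2 kcal/mol between the separate, relaxed molecules of the two sides, in electronic energy at B3LYP/def2-SVP//B3LYP-D3(BJ)/def2-SVP in the gas phase. Set against B3LYP-D3(BJ)/def2-SVP, B3LYP/def2-SVP//B3LYP-D3(BJ)/def2-SVP raises the barrier, counted from the separated molecules, by 10.4 kcal/mol; both barriers are in electronic energy in the gas phase.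

Then comes B3LYP-D3(BJ)/def2-TZVP. Its single point yields a barrier that comes to 20.8 kcal/mol above the separated molecules, in electronic energy at B3LYP-D3(BJ)/def2-TZVP//B3LYP-D3(BJ)/def2-SVP in the gas phase. For the two sides we have a reaction energy of -43.3 kcal/mol between the separate, relaxed molecules of the two sides, in electronic energy at B3LYP-D3(BJ)/def2-TZVP//B3LYP-D3(BJ)/def2-SVP in the gas phase. Set against B3LYP-D3(BJ)/def2-SVP, B3LYP-D3(BJ)/def2-TZVP//B3LYP-D3(BJ)/def2-SVP raises the barrier, counted from the separated molecules, by 8.8 kcal/mol; both barriers are in electronic energy in the gas phase.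

Two levels remain, and PBE0-D3(BJ)/def2-SVP is the one to ask about now. Its answer is a barrier that comes to 12.0 kcal/mol above the separated molecules, in electronic energy at PBE0-D3(BJ)/def2-SVP//B3LYP-D3(BJ)/def2-SVP in the gas phase. With it goes a reaction energy of -69.2 kcal/mol between the separate, relaxed molecules of the two sides, in electronic energy at PBE0-D3(BJ)/def2-SVP//B3LYP-D3(BJ)/def2-SVP in the gas phase. Set against B3LYP-D3(BJ)/def2-SVP, PBE0-D3(BJ)/def2-SVP//B3LYP-D3(BJ)/def2-SVP moves the barrier, counted from the separated molecules, by 0.0 kcal/mol: the two values count as about the same; both barriers are in electronic energy in the gas phase.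

And PBE0-D3(BJ)/def2-TZVP? This single point brings a barrier that comes to 20.1 kcal/mol above the separated molecules, in electronic energy at PBE0-D3(BJ)/def2-TZVP//B3LYP-D3(BJ)/def2-SVP in the gas phase. Across the step it has a reaction energy of -51.3 kcal/mol between the separate, relaxed molecules of the two sides, in electronic energy at PBE0-D3(BJ)/def2-TZVP//B3LYP-D3(BJ)/def2-SVP in the gas phase. Set against B3LYP-D3(BJ)/def2-SVP, PBE0-D3(BJ)/def2-TZVP//B3LYP-D3(BJ)/def2-SVP raises the barrier, counted from the separated molecules, by 8.1 kcal/mol; both barriers are in electronic energy in the gas phase.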